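`[CH3:1][OH:8].FC(F)[C:2](C1CCCC1)=[O:9]>>[CH2:1]=[O:8].FC(F)[C@@H:2](C1CCCC1)[OH:9]`

`[CH3:1][OH:8].CC(=O)OC[C:2](C(F)F)=[O:9]>>[CH2:1]=[O:8].CC(=O)OC[C@@H:2](C(F)F)[OH:9]`

Taken from left to right as drawn, the one reaction is an uncatalysed transfer of two hydrogens from an alcohol to a carbonyl group and so is the other.

The single change between the two structures is the group on C2: a cyclopentyl group in the cyclopentyl member, an acetoxymethyl group in the acetoxymethyl member. On the left-hand side of each reaction stand methanol, which contains C1 and O8, and a difluoromethyl ketone with C2 as its carbonyl carbon and O9 as its carbonyl oxygen. On the right-hand side stand formaldehyde, built on C1 and O8, and a secondary alcohol with C2 as its carbinol carbon and O9 as its hydroxyl oxygen. The bond changes are the same for both members. The right-hand side has two bonds that the left-hand side lacks, H1-C2 and H8-O9. Two bonds of the left-hand side are gone, H1-C1 and O8-H8. C1-O8 rises to a double bond, and C2-O9 drops to a single bond. The changed group sits directly on C2 on both sides, an atom whose bonds change. In the cyclopentyl member a ring carbon is the atom attached to C2. In the acetoxymethyl member a methylene carbon is attached there, and the ester group is attached to that methylene carbon.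

One definition serves both members: right-hand side less left-hand side, taken between the separate, relaxed molecules of the two sides; a difference of 1.0 kcal/mol or less is too close to call; above that, the lower reaction energy is the more negative or less positive one; the structures of reactants and products were optimised once, at B3LYP-D3(BJ)/def2-SVP, and both levels use them; the reaction energies compared are electronic ones, for the gas phase. The cyclopentyl member has a reaction energy of 2.9 kcal/mol at M06-2X/def2-TZVP, the acetoxymethyl member one of -1.7 kcal/mol: the acetoxymethyl member is lower in reaction energy by 4.6 kcal/mol. Taken at ωB97M-V/def2-TZVP, the reaction energy is 3.1 kcal/mol in the cyclopentyl member's case and -1.5 kcal/mol in the acetoxymethyl member's: the acetoxymethyl member is lower in reaction energy by 4.6 kcal/mol. On paper, the acetoxymethyl member's reaction forwards and the cyclopentyl member's backwards add up to an exchange, whose energy is the acetoxymethyl member's reaction energy less the cyclopentyl member's. From M06-2X/def2-TZVP to ωB97M-V/def2-TZVP, +0.2 kcal/mol is the shift of the cyclopentyl member's reaction energy and +0.2 kcal/mol that of the acetoxymethyl member's: the difference stays at -4.6 kcal/mol, the same to the tenth. For this class the count runs over 249 pairs, which draw on 225 reactions: 0.2 kcal/mol is the median size of a difference's change, 0.2 kcal/mol that of a reaction energy's shift; in eight pairs out of ten the change is 0.4 kcal/mol or less; for the 154 pairs that can be ranked at M06-2X/def2-TZVP, the ranking at ωB97M-V/def2-TZVP is the same in 150, reversed in none and too close to call in 4; that count includes this pair. If a further pair from the class is to be judged, take the difference as it stands at M06-2X/def2-TZVP and use that value at ωB97M-V/def2-TZVP: eight pairs out of ten stay within 0.4 kcal/mol; the lower member stays the lower in 150 of 154 pairs that can be ranked; here the difference is no steadier than a single reaction energy, whose median shift is 0.2 kcal/mol against 0.2 kcal/mol; the 0.4 kcal/mol reflects how the differences scatter, not how accurate either level is. In this pair the difference is the same to the tenth at both settings, within the rule's 0.4 kcal/mol; at M06-2X/def2-TZVP as at ωB97M-V/def2-TZVP, the lower reaction energy belongs to the acetoxymethyl member.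

How often such an estimate holds was counted on some computed cases of the class; for further cases it may hold less often.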